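`CC[C:8](C)=[N+:1]=[N-:5].C1CC1[C:4]#[CH:6]`

The ring of atoms in which the bonds change has five members, C8, N1, N5, C4 and C6, and the reaction as drawn is `CC[C:8](C)=[N+:1]=[N-:5].C1CC1[C:4]#[CH:6]>>CC[C@@:8]1(C)[N:1]=[N:5][C:4](C2CC2)=[CH:6]1`. The step drawn here, read from left to right, is a 1,3-dipolar cycloaddition of a diazo compound to an alkyne. On the left stand two separate molecules. One is the diazo compound: a chain of two nitrogens is attached to C8, with a formal plus charge on the inner atom N1 and a formal minus charge on the end atom N5. C8 carries a methyl group and an ethyl group. The other is a terminal alkyne: C4 and C6 share a triple bond, C4 carries a cyclopropyl group, and C6 carries one hydrogen. On the right stands one molecule, a five-membered ring of three carbons and two neighbouring nitrogens. Two bonds are new on that side. C8-C6 forms between the carbon of the diazo unit and the hydrogen-bearing end of the alkyne. N5-C4 forms between the end nitrogen and the alkyne carbon with the cyclopropyl group. No pair of atoms loses its bond altogether. C8-N1 drops to a single bond, and C6-C4 drops to a double bond. The formal charges on N1 and N5 are gone. C8 is a stereocentre on the right, drawn with one definite hand. The level is B3LYP-D3(BJ)/def2-SVP in the gas phase, for geometries and harmonic frequencies too; both reaction energies are differences between the separate, relaxed molecules of the two sides, product side less reactant side; in this class two molecules become one. This step's reaction energy: -56.4 kcal/mol in electronic energy, -51.8 kcal/mol with zero-point energy; the correction is +4.6 kcal/mol. Zero-point energy is what vibrations hold even at absolute zero; two molecules end as one, so free motion has turned into further vibrations, and the product side holds more zero-point energy. Taking every class together, over 22,029 computed steps in which two molecules become one, none larger than 28 non-hydrogen atoms, the median correction is +4.5 kcal/mol, four in five from +3.4 kcal/mol to +5.6 kcal/mol; without a class to go by, the estimate is the electronic reaction energy plus 4.5 kcal/mol, give or take 1.1 kcal/mol. That margin comes from the classes counted, most of them cycloadditions, and holds less often outside them. Set apart as this class, 479 counted steps show a median correction of +4.5 kcal/mol, with +3.7 kcal/mol to +5.4 kcal/mol for four in five; the step told here stands inside that range. The class's rule gives a further step's reaction energy with zero-point energy as its electronic reaction energy plus 4.5 kcal/mol, give or take 0.9 kcal/mol, as far as that range reaches from the median; a margin here is on the correction alone, not on the reaction energy's own accuracy. This step by the coarser rule: -51.9 kcal/mol, against -51.8 kcal/mol from the calculation, a gap of 0.1 kcal/mol, inside that rule's margin of 1.1 kcal/mol. The class's rule, worked likewise: -56.4 kcal/mol plus 4.5 kcal/mol gives -51.9 kcal/mol, 0.1 kcal/mol from the computed -51.8 kcal/mol, inside the class's margin of 0.9 kcal/mol; the two estimates are equally close.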